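Question: how high is the barrier of the step `CC(C)C[SiH2:7][CH2:3][C:9]#[N:8]>>CC(C)C[SiH2:7][N:8]=[C:9]=[CH2:3]`, and which numbers can be quoted for its one saddle point?

Answer: on the left, Si7 carries an isobutyl group and two hydrogens and is bonded to the methylene carbon C3. C3 in turn bears the cyano group, in which C9 is triply bonded to the terminal nitrogen N8. On the right, Si7 is bonded to N8, and C3 has become a methylene end attached to C9 by a double bond. So Si7-N8 forms and Si7-C3 breaks. C3-C9 rises to a double bond, and the triple bond C9-N8 becomes a double bond.

The step drawn here, read from left to right, is a 1,3 shift of silicon from carbon to nitrogen in alpha-silyl nitriles.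

How high does the saddle point stand above the reactant? How far does that number move from one kind of energy to the next, and from one level to the next?

Unless something else is named, barriers are counted from the reactant at its lowest located minimum and given in electronic energy, in the gas phase, at ωB97M-V/def2-TZVP//B3LYP-D3(BJ)/def2-SVP. On that footing, the calculation finds a barrier of 53.5 kcal/mol at ωB97M-V/def2-TZVP//B3LYP-D3(BJ)/def2-SVP in the gas phase, in electronic energy, above the reactant at its lowest located minimum.

Now the kind of energy. Zero-point energy is the vibrational energy that a molecule keeps even in its lowest vibrational state. With this term included, the step has a barrier of 51.8 kcal/mol at ωB97M-V/def2-TZVP//B3LYP-D3(BJ)/def2-SVP in the gas phase, in electronic energy with zero-point energy, above the reactant at its lowest located minimum. Enthalpy comes next, with a barrier of 51.7 kcal/mol at ωB97M-V/def2-TZVP//B3LYP-D3(BJ)/def2-SVP in the gas phase, in enthalpy, above the reactant at its lowest located minimum. Free energy brings a barrier of 52.3 kcal/mol at ωB97M-V/def2-TZVP//B3LYP-D3(BJ)/def2-SVP in the gas phase, in free energy (harmonic, 1 atm), above the reactant at its lowest located minimum. Treating the low modes after Grimme gives a barrier of 52.2 kcal/mol at ωB97M-V/def2-TZVP//B3LYP-D3(BJ)/def2-SVP in the gas phase, in free energy (low modes after Grimme, 1 atm), above the reactant at its lowest located minimum. The last choice is the standard state, which gives a barrier of 52.3 kcal/mol at ωB97M-V/def2-TZVP//B3LYP-D3(BJ)/def2-SVP in the gas phase, in free energy (harmonic, 1 M), above the reactant at its lowest located minimum and a barrier of 52.2 kcal/mol at ωB97M-V/def2-TZVP//B3LYP-D3(BJ)/def2-SVP in the gas phase, in free energy (low modes after Grimme, 1 M), above the reactant at its lowest located minimum.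

Now the geometries stay as they are and the level varies. With the saddle point and the minima on both sides kept as optimised at B3LYP-D3(BJ)/def2-SVP, the barrier in electronic energy above the reactant at its lowest located minimum in the gas phase comes to 56.3 kcal/mol at B3LYP-D3(BJ)/def2-SVP, 55.2 kcal/mol at M06-2X/6-31G(d), 58.9 kcal/mol at ωB97X-D/def2-SVP and 53.5 kcal/mol at ωB97M-V/def2-TZVP. Two of these levels can be set against the level of the geometries. With B3LYP-D3(BJ)/def2-SVP as the reference, M06-2X/6-31G(d)//B3LYP-D3(BJ)/def2-SVP gives a barrier, counted from the reactant at its lowest located minimum, that is 1.1 kcal/mol lower, in electronic energy in the gas phase. With B3LYP-D3(BJ)/def2-SVP as the reference, ωB97X-D/def2-SVP//B3LYP-D3(BJ)/def2-SVP gives a barrier, counted from the reactant at its lowest located minimum, that is 2.6 kcal/mol higher, in electronic energy in the gas phase.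

Where does the step lead? The step shows a reaction energy of 8.5 kcal/mol at B3LYP-D3(BJ)/def2-SVP in the gas phase, in electronic energy, between the minima at the two ends of the path. The step has a reaction energy of 10.0 kcal/mol at ωB97M-V/def2-TZVP//B3LYP-D3(BJ)/def2-SVP in the gas phase, in electronic energy, between the minima at the two ends of the path.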